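Question: for the addition of the alcohol `CC(O)CCO` to `N=O`, giving `CC(O)CCONO`, how high is the barrier, and what does the transition state look like?

The forecaster could see the drawn structures, the list of bonds that change, the level of theory and the medium. It could see no energy, no distance and no bond order from the calculation. With labels, the reaction is `CC(O)CC[OH:9].[O:5]=[NH:3]>>CC(O)CC[O:9][NH:3][OH:5]`. Two molecules stand on the reactant side and one molecule on the product side. N3-O9 forms, O5-H9 forms, and O9-H9 breaks. N3-O5 is drawn double in the reactant and single in the product, so it drops to a single bond. The reacting atoms O9, H9, O5 and N3 make a ring of four atoms at the transition state.

The forecaster reasoned that in a ring this small the attack on nitrogen and the hand-over of the hydrogen could not both be well aligned. It reasoned that the oxygen receiving the hydrogen would be a weak base in the neutral molecule, and it expected this to keep the barrier up. The forecaster thought the primary alkyl chain would help the attacking oxygen a little, and it thought the second hydroxyl group would sit too distant to matter. On geometry, the forecaster held that the heavy atoms should come close while the hydrogen is still shared. It therefore expected the new nitrogen-oxygen bond to be somewhat stretched against its product value. It expected the breaking bond to hydrogen to lie between its reactant and product distances. From these two guesses the forecaster concluded that the transition state should be central.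

Now the calculation, geometry before energy. The saddle point shows N3-O9 at 1.78 Å and O5-H9 at 1.25 Å and O9-H9 at 1.23 Å at the transition state. For the hydrogen between its two oxygen atoms, O5-H9 at the transition state, 1.25 Å, and O9-H9, 1.23 Å, are about the same. To put the bonds on one scale a definition is needed: bond orders are Wiberg bond orders in the IAO basis and charges are IAO charges, at B3LYP-D3(BJ)/def2-SVP on the data set's geometries. On how far each bond has come: N3-O9 has made 65% of its change in bond order at the transition state, O5-H9 has made 48% of its change in bond order, and O9-H9 has made 49% of its change in bond order. Comparing the heavy-atom bond with the hydrogen transfer, N3-O9 is further along than O5-H9 at the transition state. For the two bonds to hydrogen, O9-H9 and O5-H9 are about equally far along at the transition state. For the fourth bond of the ring the calculation gives N3-O5 with a bond order of 1.26 at the transition state. As an overall measure, the three forming and breaking bonds have made 54% of their change in bond order on average, and the calculation gives a synchronicity of 0.90 at the transition state.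

The energies need their convention: what follows is electronic energy at B3LYP-D3/TZVP in the gas phase wherever nothing else is named, with each barrier counted from the separate reactants, each as the data set optimised it on its own. The energies are the RGD1 data set's own, at B3LYP-D3/TZVP; the set assigned the saddle point to this reaction with a trained classifier and reports no path followed from it at a DFT level; bond orders and charges are ours, at B3LYP-D3(BJ)/def2-SVP on the data set's geometries. The calculation gives a 40.1 kcal/mol barrier in electronic energy at B3LYP-D3/TZVP in the gas phase (above the separate reactants, each as the data set optimised it on its own). Between the two sides it gives a reaction energy of -3.4 kcal/mol in electronic energy at B3LYP-D3/TZVP in the gas phase (between the molecules of the two sides, each as the data set optimised it on its own). For the back reaction it gives a 43.4 kcal/mol reverse barrier in electronic energy at B3LYP-D3/TZVP in the gas phase (above the product as the data set optimised it on its own).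

The verdicts come item by item. On the new heavy-atom bond: the blind forecast of 1.85 Å for N3-O9 at the transition state came out 0.07 Å too long, which counts as a hit. On the breaking bond to hydrogen: the forecast of 1.25 Å for O9-H9 came out 0.02 Å too long, which counts as a hit. On the look of the saddle point: the blind forecast that the transition state would be central holds: the saddle point is central. On the energy: the blind forecast of 31.0 kcal/mol for the barrier in electronic energy at B3LYP-D3/TZVP in the gas phase (above the separate reactants, each as the data set optimised it on its own) came out 9.1 kcal/mol too low.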